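In `[H]/N=[C:8](\C)[N:4](O)[C:7](C)=[O:9]>>[H]/N=[C:8](\C)[O:9]/[C:7](C)=[N:4]/O`, a methyl group sits on C8 and another on C7, a hydroxyl group sits on N4, and C8 also carries a double bond to an imine nitrogen that bears one hydrogen. A class here gathers steps in which the same bonds change; in this step a carbon-oxygen bond forms, a carbon-nitrogen bond breaks, a carbon-nitrogen single bond becomes a double bond and a carbon-oxygen double bond becomes a single bond; its fellow members are steps that start from one molecule, from two public data sets, recomputed here. The class takes in which changing bonds share an atom and leaves out all else in a structure; in size the members go up to 10 non-hydrogen atoms.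

What is the reactant? It is one open-chain molecule in which N4 bears three single bonds: to the hydroxyl oxygen, to C8 and to C7. C7 is the carbon of a carbonyl group, with O9 as its doubly bonded oxygen.

How do the reacting atoms lie in the drawing? They form a chain that runs C8, N4, C7, O9, with C8 and O9 at its two ends and no bond between them.

Which bonds change along that chain? C8-O9 is the new bond, and C8-N4 breaks. C7-N4 rises to a double bond, and C7-O9 drops to a single bond. At the saddle point C8, N4, C7 and O9 form a ring of four atoms.

What is new in the product? It is again one open-chain molecule, now with O9 as the bridge between C8 and C7, and N4 bears only C7 and the hydroxyl oxygen.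

Geometries from B3LYP-D3(BJ)/def2-SVP; on them electronic energies in the gas phase, barriers from the minimum at the reactant end of the path.

59.5 kcal/mol at B3LYP-D3(BJ)/def2-SVP, 57.1 kcal/mol at ωB97M-V/def2-TZVP: this step's barrier moves by -2.4 kcal/mol between the two. Its class, 122 steps computed alike, has a median of -1.3 kcal/mol for that change, with eight of ten from -2.6 kcal/mol to +2.0 kcal/mol: this step lies inside that span. The class moves by -1.3 kcal/mol in the median, by less than its allowance; on a single step the median may help or not; for a next step computed alike expect the barrier at ωB97M-V/def2-TZVP within 3.3 kcal/mol of its barrier at B3LYP-D3(BJ)/def2-SVP plus the class's median: the sum lay that near in eight of ten or more of the steps counted. Two distances for this step: 2.4 kcal/mol between its barriers at B3LYP-D3(BJ)/def2-SVP and at ωB97M-V/def2-TZVP as they stand, 1.1 kcal/mol once the median is added (58.2 kcal/mol): the latter is within the allowance. The 122 steps counted include this step.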